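`CC[C:2]#[N+:1][CH2-:9].FC(F)(F)[C:8]1=[CH:3]CCC1>>CC[C:2]1=[N:1][CH2:9][C@@:8]2(C(F)(F)F)CCC[C@@H:3]12`

`CC[C:2]#[N+:1][CH2-:9].FC(F)[C:8]1=[CH:3]CCC1>>CC[C:2]1=[N:1][CH2:9][C@:8]2(C(F)F)CCC[C@H:3]12`

Taken from left to right as drawn, each of the two reactions is a 1,3-dipolar cycloaddition of a nitrile ylide to an alkene.

The trifluoromethyl member and the difluoromethyl member differ in one atom: a fluorine of the trifluoromethyl group on C8 is a hydrogen in the difluoromethyl group on C8. On the left-hand side of both members stands the same nitrile ylide, a chain of C2, N1 and the methylene end C9, with an ethyl group on C2. Beside it stands a cyclopentene whose ring double bond joins C8 to C3; C3 carries one hydrogen, and C8 carries the fluorinated group. On the right-hand side stands one molecule. It has two five-membered rings that share one bond. Two new bonds are there that the left-hand side lacks: C2-C3 forms, and C9-C8 forms. C3-C8 drops to a single bond, and this is the bond the two rings share. The triple bond of the ylide stands as a carbon-nitrogen double bond in the new ring. No pair of bonded atoms is parted. The changed group sits directly on C8 on both sides, an atom whose bonds change: an alkene carbon on the left, and on the right a ring-fusion carbon bonded to C3, C9, the group and a methylene of the old ring.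

Only the level changes; the reaction energies stay electronic and in the gas phase; reactants and products keep the structures optimised at B3LYP-D3(BJ)/def2-SVP, at whichever level their energy is computed; a reaction energy is, for both members, the difference between the separate, relaxed molecules of the two sides, left-hand side subtracted from right-hand side; reaction energies are ranked with their signs, the more negative being the lower, and not ranked at 1.0 kcal/mol or less apart.

At B3LYP-D3(BJ)/def2-SVP the reaction energy of the trifluoromethyl member is -75.6 kcal/mol and that of the difluoromethyl member -74.8 kcal/mol: too close to call, the difference being 0.8 kcal/mol.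

At B3LYP-D3(BJ)/def2-TZVP, -69.1 kcal/mol is computed as the reaction energy of the trifluoromethyl member, -68.0 kcal/mol as that of the difluoromethyl member; the two differ by 1.1 kcal/mol, with the trifluoromethyl member the lower.

The difference, the difluoromethyl member's reaction energy less the trifluoromethyl member's, is what a formal exchange would cost or give: the difluoromethyl member's reaction forwards together with the trifluoromethyl member's backwards.

The shifts from B3LYP-D3(BJ)/def2-SVP to B3LYP-D3(BJ)/def2-TZVP are +6.5 kcal/mol (the trifluoromethyl member) and +6.8 kcal/mol (the difluoromethyl member): the difference goes from +0.8 kcal/mol to +1.1 kcal/mol, a change of 0.3 kcal/mol.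

From 315 reactions of this class 328 pairs were formed and counted: this change of level shifts a reaction energy by 5.0 kcal/mol and the difference within a pair by 0.5 kcal/mol, median sizes; in eight pairs out of ten the difference changes by at most 1.1 kcal/mol; a lower member can be named at B3LYP-D3(BJ)/def2-SVP in 225 pairs: at B3LYP-D3(BJ)/def2-TZVP the same member is lower in 195, the other in none, and the call is too close in 30; this pair is one of the pairs counted for the class.

In the case of one more pair from this class, the difference at B3LYP-D3(BJ)/def2-SVP serves as the estimate at B3LYP-D3(BJ)/def2-TZVP, to within 1.1 kcal/mol eight times out of ten; in 195 of the 225 ranked pairs the lower member stays the same; single reaction energies are shifted at least twice as much, 5.0 kcal/mol against 0.5 kcal/mol in the median; what is measured is the change of level, not the error of either level.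

In this pair the difference changes by 0.3 kcal/mol, within the rule's 1.1 kcal/mol; the call is too close at B3LYP-D3(BJ)/def2-SVP; at B3LYP-D3(BJ)/def2-TZVP the lower reaction energy belongs to the trifluoromethyl member.

How often such an estimate holds was counted on some computed cases of the class; for further cases it may hold less often.

The reaction energies are better taken from ωB97M-V/def2-TZVP, which on the same geometries gives -82.1 kcal/mol for the trifluoromethyl member and -80.8 kcal/mol for the difluoromethyl member.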